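`C[CH:5]=[N+:7]=[N-:2].CC/[CH:3]=[CH:1]/C=O`

Two bonds have to be made in this cycloaddition, C5-C3 and N2-C1, and none is broken outright. The partners are `C[CH:5]=[N+:7]=[N-:2]`, a diazo compound whose carbon C5 carries a methyl group and whose terminal nitrogen N2 bears the formal negative charge, and `CC/[CH:3]=[CH:1]/C=O`, an enal in which C1 stands next to the aldehyde group and C3 carries the ethyl group. The product is `CC[C@H:3]1[C@H:5](C)[N:7]=[N:2][C@@H:1]1C=O`, a ring of five atoms as drawn: C3, C5, N7, N2 and C1. In the drawn structures C5-N7 drops to a single bond and C3-C1 drops to a single bond, while N7 and N2 remain joined by a double bond in the ring. The whole change reads `C[CH:5]=[N+:7]=[N-:2].CC/[CH:3]=[CH:1]/C=O>>CC[C@H:3]1[C@H:5](C)[N:7]=[N:2][C@@H:1]1C=O`. At the saddle point the reacting atoms form a ring of five atoms, and the aldehyde carbonyl group is s-cis to the reacting C3-C1 double bond.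

The drawing leaves several things open. Do the two new bonds close in step, or does one of them run in front of the other? Where on the path does the transition state lie? How high is the barrier, and where does the energy stand once the ring is closed?

To follow the bonds a convention is needed: the bond orders are of Wiberg's kind, in the IAO basis and the charges are IAO charges. For the energies, what follows is electronic energy at B3LYP-D3(BJ)/def2-SVP in the gas phase wherever nothing else is named, with each barrier counted from the complex of the two partners.

The place to begin looking is on the way up, where both carbon ends of the enal face their partners in the diazo compound and the two distances can be set side by side. In the calculation, at 25% of the stretch of the path in which the bonds change the electronic energy at B3LYP-D3(BJ)/def2-SVP in the gas phase is 8.6 kcal/mol above the complex of the two partners, with C5-C3 at 2.25 Å (bond order 0.28), N2-C1 at 2.59 Å (0.12).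

The next matter is the position of the top itself. On the computed path, the transition state lies at 33% of the stretch of the path in which the bonds change. The height of that saddle point comes out as a 9.4 kcal/mol barrier in electronic energy above the complex of the two partners at B3LYP-D3(BJ)/def2-SVP in the gas phase. A single-point energy on the same geometry gives a 10.9 kcal/mol barrier in electronic energy above the complex of the two partners at ωB97M-V/def2-TZVP//B3LYP-D3(BJ)/def2-SVP in the gas phase.

The question of sequence can now be taken up for the path as a whole. Along the path N2-C1 lags behind C5-C3. The midpoints of the two changes locate this: C5-C3 reaches half of its change at 38% of the stretch of the path in which the bonds change, and N2-C1 reaches half of its change at 64% of that stretch. Whether an intermediate interrupts the course is a separate matter, and here the path runs in one stage.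

What remains is the product end, where the thing to inspect is the pair of new ring bonds, carbon to carbon and nitrogen to carbon, together with the energy of the closing ring. Close to the end of the computed course, at 99% of the stretch of the path in which the bonds change the electronic energy at B3LYP-D3(BJ)/def2-SVP in the gas phase is 20.7 kcal/mol below the complex of the two partners, with C5-C3 at 1.56 Å (bond order 0.95), N2-C1 at 1.62 Å (0.88).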